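`FC(F)(F)[CH2:6][C:2][Cl:4]`

Read as drawn, the reactant has two carbons that matter. C2 is the carbene carbon: it carries Cl4, it is bonded to C6, and nothing else stands on it. C6 carries the trifluoromethyl group, H6 and one further hydrogen. The trifluoromethyl group thus sits next to the carbene carbon, on the atom that gives up H6, while the chlorine sits on the carbene carbon itself. The reaction as drawn is `FC(F)(F)[CH2:6][C:2][Cl:4]>>FC(F)(F)/[CH:6]=[CH:2]\[Cl:4]`. The step drawn here, read from left to right, is a 1,2-shift of hydrogen in a singlet carbene.

The drawing settles which bonds are at stake. H6-C2 forms and H6-C6 breaks. C6-C2 rises to a double bond. In the product, C2 carries Cl4 and the former H6, and C6 carries the trifluoromethyl group and the one hydrogen it keeps, so each of the two carbons has three neighbours. The drawing has Cl4 on C2 on both sides of the arrow, and the three fluorines stay on their carbon. What the drawing leaves open is the energy of the path and the position of the transition state along it, and these need the calculation. Unless something else is named, an energy here is an electronic energy at B3LYP-D3(BJ)/def2-SVP in the gas phase, and a barrier is counted from the minimum at the reactant end of the path. The charges are IAO charges and the bond orders are of Wiberg's kind, in the IAO basis.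

The atom to follow is H6, bonded to C6 in the reactant and bonded to C2 in the product. At 6% of the stretch of the path in which the bonds change the electronic energy at B3LYP-D3(BJ)/def2-SVP in the gas phase is 3.4 kcal/mol above the minimum at the reactant end of the path, with H6-C2 at 1.82 Å (bond order 0.08), H6-C6 at 1.13 Å (0.82). The path runs in one stage.

Where does the transition state lie among the bond changes? The transition state lies at 52% of the stretch of the path in which the bonds change, and judged by how far the bond changes have come, the transition state is central.

How high does it stand? The calculation gives a 15.6 kcal/mol barrier in electronic energy above the minimum at the reactant end of the path at B3LYP-D3(BJ)/def2-SVP in the gas phase, and alongside it a 16.0 kcal/mol barrier in electronic energy above the minimum at the reactant end of the path at ωB97M-V/def2-TZVP//B3LYP-D3(BJ)/def2-SVP in the gas phase.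

What do the lengths and bond orders of H6-C2 and H6-C6 come to at that saddle point? At 52% of the stretch of the path in which the bonds change the electronic energy at B3LYP-D3(BJ)/def2-SVP in the gas phase is 15.6 kcal/mol above the minimum at the reactant end of the path, with H6-C2 at 1.34 Å (bond order 0.42), H6-C6 at 1.30 Å (0.47).

Once more the atoms to look at are H6, C2 and C6. At 95% of that stretch the energy is -13.4 kcal/mol, with H6-C2 at 1.14 Å (bond order 0.87), H6-C6 at 1.71 Å (0.06). The point at 95% of that stretch is not the path's end: its energy stands 46.0 kcal/mol above the minimum at the product end of the path. The step as drawn has a -59.4 kcal/mol reaction energy in electronic energy between the minima at the two ends of the path at B3LYP-D3(BJ)/def2-SVP in the gas phase.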